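The bonds that have to be made in `Br[C:8]#[N+:3][O-:4].COC(=O)[C:7]1=[CH:5]CCC1=O>>COC(=O)[C@@:7]12C(=O)CC[C@@H:5]1[O:4][N:3]=[C:8]2Br` are C8-C7 and O4-C5. The step drawn here, read from left to right, is a 1,3-dipolar cycloaddition of a nitrile oxide to an alkene. The first molecule on the left, `[O-:4][N+:3]#[C:8]Br`, is a three-atom chain: C8 carries a bromine and is triple-bonded to N3, N3 bears a positive formal charge, and O4, bonded to N3, bears a negative one. The second, `COC(=O)[C:7]1=[CH:5]CCC1=O`, is a five-membered carbon ring with a ketone group, and its ring double bond joins C7 to C5. C7 carries a methyl ester group and is bonded to the ketone carbon; C5 carries one hydrogen and is bonded to a ring methylene carbon. The product, `COC(=O)[C@@:7]12C(=O)CC[C@@H:5]1[O:4][N:3]=[C:8]2Br`, is a single bicyclic molecule, in which a new five-membered ring of C7, C8, N3, O4 and C5 shares the C7-C5 bond with the carbon ring. C7-C5 drops to a single bond, and C8-N3, triple on the left, is drawn double on the right. No bond is gone entirely, and the product is drawn with no formal charges. In the product, C7 is bonded to four carbons: C8, C5, the ester carbon and the ketone carbon. C5 is bonded to O4, C7, a ring methylene carbon and one hydrogen, and both C7 and C5 are drawn as stereocentres. All energies are electronic energies in the gas phase; the geometries come from B3LYP-D3(BJ)/def2-SVP and stay the same at both levels; reaction energies are differences between the separate, relaxed molecules of the two sides. The reaction energy of this step is -45.1 kcal/mol at B3LYP-D3(BJ)/def2-SVP, -51.8 kcal/mol at ωB97M-V/def2-TZVP: a shift of -6.7 kcal/mol. In this class, with 1,539 steps counted, the median shift is -7.2 kcal/mol, with eight of ten between -9.6 kcal/mol and -5.8 kcal/mol; among those counted, this step lies inside that span. For a further step in this class, take 7.2 kcal/mol off its reaction energy at B3LYP-D3(BJ)/def2-SVP to estimate the one at ωB97M-V/def2-TZVP, allowing 2.4 kcal/mol, as far as that span reaches from the median; what the margin covers is the shift's spread among the counted steps, not the error of either level. For this step the rule yields -45.1 kcal/mol less 7.2 kcal/mol, that is -52.3 kcal/mol; at ωB97M-V/def2-TZVP the calculation gives -51.8 kcal/mol, 0.5 kcal/mol away, inside the margin.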